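`Br[C:3]#[N+:6][O-:2].C1C[C:7](=[O:4])C1`

Notes on this step, for later use. Bromine sits directly on C3 of the nitrile oxide `[O-:2][N+:6]#[C:3]Br`, and N6 is the only other atom bonded to C3. In cyclobutanone `[O:4]=[C:7]1CCC1`, two ring methylene groups stand on the reacting carbon C7, which also carries O4 as its carbonyl oxygen. Neither C3 nor C7 bears a hydrogen. The reaction as drawn is `Br[C:3]#[N+:6][O-:2].C1C[C:7](=[O:4])C1>>Br[C:3]1=[N:6][O:2][C:7]2(CCC2)[O:4]1`. The step drawn here, read from left to right, is a 1,3-dipolar cycloaddition of a nitrile oxide to a carbonyl group.

The nitrile oxide is a chain of three atoms, C3, N6 and O2. C3 is triple-bonded to N6, N6 carries a formal plus charge, and O2, single-bonded to N6, carries a formal minus charge. The reacting ends of this chain are C3 and O2. Cyclobutanone is a four-membered ring of three methylene carbons and C7, with O4 double-bonded to C7 outside the ring. Its reacting atoms are the two ends of that carbonyl group.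

Two bonds form. C3-O4 joins the carbon end of the nitrile oxide to the carbonyl oxygen, and O2-C7 joins the oxygen end to the carbonyl carbon. C3-N6 drops to a double bond. O4-C7 drops to a single bond. O2-N6 is drawn as a single bond on both sides. At the saddle point the reacting atoms form a ring of five atoms.

The product `Br[C:3]1=[N:6][O:2][C:7]2(CCC2)[O:4]1` has a new five-membered ring that shares C7 with the four-membered ring. C7 now bears O2, O4 and two methylene groups, C3 bears bromine, O4 and a double bond to N6, and no formal charges remain.

On geometries from B3LYP-D3(BJ)/def2-SVP throughout: electronic energies in the gas phase, with barriers from the separated molecules. This step's barrier reads 10.6 kcal/mol at B3LYP-D3(BJ)/def2-SVP and 12.7 kcal/mol at B3LYP-D3(BJ)/def2-TZVP, a move by +2.1 kcal/mol. The class's own record, 47 steps computed alike: a median move of +2.7 kcal/mol, eight of ten from +1.5 kcal/mol to +3.6 kcal/mol: this step lies inside that span. A next step of this class computed alike: its barrier at B3LYP-D3(BJ)/def2-SVP plus the class's median, give or take 1.2 kcal/mol, is what to expect at B3LYP-D3(BJ)/def2-TZVP: it held in eight of ten or more of these steps. On this step itself 10.6 kcal/mol with the median added gives 13.3 kcal/mol, 0.6 kcal/mol from the 12.7 kcal/mol at B3LYP-D3(BJ)/def2-TZVP: within that allowance; taken as it is, the barrier at B3LYP-D3(BJ)/def2-SVP misses that at B3LYP-D3(BJ)/def2-TZVP by 2.1 kcal/mol; this step is itself among the 47 steps counted.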